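`C[S-:4].C[CH:2](C)[S+:1](C)C`

Two bonds have to change: S4-C2 forms and C2-S1 breaks. That is all that can be read from `C[S-:4].C[CH:2](C)[S+:1](C)C>>C[S:4][CH:2](C)C.C[S:1]C`. The sulfur S4 of `C[S-:4]` carries a formal negative charge. The sulfur S1 of `C[CH:2](C)[S+:1](C)C` carries a formal positive charge and is bonded to C2, a carbon that holds two methyl groups and one hydrogen. Once the change is done, S4 sits on C2 in `CSC(C)C`, and S1 leaves with its two methyl groups as `CSC`. Both products are drawn neutral.

How high is the saddle point between the two sides? A sceptic asks back at once: high above what, in which kind of energy, and by which method? These things have to be fixed before any value means something. The convention is this: unless something else is named, an energy here is an electronic energy at ωB97M-V/def2-TZVP on geometries from B3LYP-D3(BJ)/ma-def2-SVP (with p functions on hydrogen) in a conductor-like polarizable continuum model of acetonitrile, and a barrier is counted from the separated molecules; the geometries were optimised in that medium too.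

With that settled, the calculation gives a barrier of 16.0 kcal/mol in electronic energy above the separated molecules at ωB97M-V/def2-TZVP//B3LYP-D3(BJ)/ma-def2-SVP (with p functions on hydrogen) in a conductor-like polarizable continuum model of acetonitrile.

Is that the only honest way to quote the climb? What does the count give when it starts where the anion and the cation have already met? For the same saddle point the computed answer is a barrier of 23.9 kcal/mol in electronic energy above the complex of the two partners at ωB97M-V/def2-TZVP//B3LYP-D3(BJ)/ma-def2-SVP (with p functions on hydrogen) in a conductor-like polarizable continuum model of acetonitrile.

How far apart do the two starting points lie at the method that supplied the geometries? There, counted from the complex of the two partners the barrier in electronic energy at B3LYP-D3(BJ)/ma-def2-SVP (with p functions on hydrogen) in a conductor-like polarizable continuum model of acetonitrile is 6.9 kcal/mol higher than counted from the separated molecules. One caution: in a basis of this size each partner borrows the other's basis functions once the two are close, which lowers the complex and the transition state by a few kcal/mol against the separated molecules (basis-set superposition).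

One question is left. What do other methods say when every structure is left untouched? Set side by side, with the saddle point and the minima on both sides kept as optimised at B3LYP-D3(BJ)/ma-def2-SVP (with p functions on hydrogen), the barrier in electronic energy above the separated molecules in a conductor-like polarizable continuum model of acetonitrile comes to 10.5 kcal/mol at B3LYP-D3(BJ)/ma-def2-SVP (with p functions on hydrogen), 9.9 kcal/mol at B3LYP-D3(BJ)/def2-TZVP, 13.6 kcal/mol at PBE0-D3(BJ)/def2-TZVP, 17.5 kcal/mol at ωB97X-D/def2-TZVP and 16.0 kcal/mol at ωB97M-V/def2-TZVP.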